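`CC(C)(C)/[CH:7]=[CH:4]/[CH2:9][B:5](F)F>>CC(C)(C)[C@H:7]([CH:4]=[CH2:9])[B:5](F)F`

`C[Si](C)(C)/[CH:7]=[CH:4]/[CH2:9][B:5](F)F>>C[Si](C)(C)[C@H:7]([CH:4]=[CH2:9])[B:5](F)F`

The two reactions shown share their class: either one, taken from left to right as drawn, is a 1,3-borotropic shift of an allylboron compound.

Same in both reactions: a chain of three carbons, C9, C4 and C7, and a boron atom B5 carrying two fluorines. Each reaction has one molecule on the left-hand side and one isomer of it on the right-hand side. Left-hand side, for the tert-butyl member and the trimethylsilyl member alike: B5 sits on the methylene carbon C9, and the double bond lies between C4 and C7. Right-hand side: B5 sits on C7, C9 is a terminal methylene end, and C7 is a stereocentre, drawn as one configuration. Bond changes, told once for both: B5-C7 forms and B5-C9 breaks; C4-C7 drops to a single bond and C9-C4 rises to a double bond. The one changed group is the substituent on C7. The tert-butyl member has a quaternary carbon with three methyl groups there, the trimethylsilyl member a silicon with three methyl groups. On either side this group stands directly on C7, an atom whose bonds change. Left-hand side, C4 lies between C7 and the boron-bearing C9; right-hand side, the group shares C7 with B5.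

At neither level is a structure relaxed again: reactants and products stand as optimised at B3LYP-D3(BJ)/def2-SVP; both reaction energies are defined alike: the difference between the reactant and the product, each at its lowest located minimum, with the left-hand side subtracted; lower means further towards the negative; at 1.0 kcal/mol or less apart, two reaction energies are too close to call; only the level changes; the reaction energies stay electronic and in the gas phase.

The reaction energies at B3LYP/def2-SVP are 5.2 kcal/mol (the tert-butyl member) and -1.6 kcal/mol (the trimethylsilyl member); the difference comes to 6.8 kcal/mol, and the lower value belongs to the trimethylsilyl member.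

Taken at B3LYP-D3(BJ)/def2-SVP, the reaction energy is 2.7 kcal/mol in the tert-butyl member's case and -4.5 kcal/mol in the trimethylsilyl member's: the trimethylsilyl member is lower in reaction energy by 7.2 kcal/mol.

The trimethylsilyl member's reaction energy less the tert-butyl member's equals the energy of an exchange on paper, in which the trimethylsilyl member's reaction runs forwards and the tert-butyl member's backwards.

The step from B3LYP/def2-SVP to B3LYP-D3(BJ)/def2-SVP changes the reaction energy of the tert-butyl member by -2.5 kcal/mol and that of the trimethylsilyl member by -2.9 kcal/mol; with its sign, the difference is -6.8 kcal/mol before and -7.2 kcal/mol after the change, 0.4 kcal/mol apart.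

Within the class (89 counted pairs from 90 reactions), by size, reaction energies shift by 2.2 kcal/mol in the median and differences change by 1.5 kcal/mol; eight in ten differences change by no more than 2.3 kcal/mol; 69 pairs can be ranked at B3LYP/def2-SVP, and at B3LYP-D3(BJ)/def2-SVP the ranking is unchanged in 67, reversed in none and lost, as too close, in 2; this pair was itself counted.

For one more pair from the class, take the difference at B3LYP-D3(BJ)/def2-SVP to be its value at B3LYP/def2-SVP: within 2.3 kcal/mol of that value eight times out of ten; in 67 of the 69 ranked pairs the lower member stays the same; for a single reaction energy the median shift is 2.2 kcal/mol, above the difference's 1.5 kcal/mol yet under two times that; the accuracy of either level is not what these counts test.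

In this pair the difference changes by 0.4 kcal/mol, within the rule's 2.3 kcal/mol; and the trimethylsilyl member keeps the lower reaction energy from B3LYP/def2-SVP to B3LYP-D3(BJ)/def2-SVP.

How often such an estimate holds was counted on some computed cases of the class; for further cases it may hold less often.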